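`C=CC[N+:7](=[CH2:5])[O-:1].C=CC[CH:3]=[CH2:2]`

An allyl group sits on N7 of `C=CC[N+:7](=[CH2:5])[O-:1]`, the nitrogen with the formal positive charge. The same atom holds a double bond to C5, a methylene end with no substituent, and a single bond to O1, the oxygen with the formal negative charge. In `C=CC[CH:3]=[CH2:2]` a second allyl group sits on C3, the internal carbon of a terminal double bond, and the other end of that double bond, C2, is a bare methylene. The step as drawn is `C=CC[N+:7](=[CH2:5])[O-:1].C=CC[CH:3]=[CH2:2]>>C=CC[N:7]1[CH2:5][C@H:3](CC=C)[CH2:2][O:1]1`. As drawn, from left to right, this step is a 1,3-dipolar cycloaddition of a nitrone to an alkene.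

Which atoms of the two molecules meet? The methylene carbon of the nitrone, C5, meets the substituted alkene carbon, C3, and C5-C3 forms as a new carbon-carbon bond. The nitrone oxygen meets the methylene end of the alkene, and O1-C2 forms as a new carbon-oxygen bond. Two bonds form, and none breaks as drawn.

What becomes of the two double bonds at these atoms? C5-N7 drops to a single bond, and C3-C2 drops to a single bond. The formal charges on N7 and O1 are gone from the drawn product.

Which parts stand outside the change? Both allyl groups keep their terminal double bonds, and neither group has a labelled atom.

What is new in the product? `C=CC[C@@H:3]1[CH2:2][O:1][N:7](CC=C)[CH2:5]1` has a five-membered ring that holds nitrogen and oxygen as neighbours, and C3 is now a ring carbon with an allyl group and one hydrogen, drawn as a stereocentre.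

Barriers from the separated molecules, in electronic energy, in the gas phase, on geometries optimised at B3LYP-D3(BJ)/def2-SVP. The barrier of this step: 8.1 kcal/mol at B3LYP-D3(BJ)/def2-SVP; 13.3 kcal/mol at B3LYP-D3(BJ)/def2-TZVP; the move, +5.2 kcal/mol. Of its class 299 steps are computed alike: for them that move has a median of +5.5 kcal/mol, and eight of ten lie between +4.3 kcal/mol and +6.6 kcal/mol: this step lies inside that span. In eight of ten or more of these steps the class's median, added to the barrier at B3LYP-D3(BJ)/def2-SVP, gave the barrier at B3LYP-D3(BJ)/def2-TZVP to within 1.2 kcal/mol: on a next step of the class computed alike allow for that much. This step's own sum, 13.6 kcal/mol, misses its barrier at B3LYP-D3(BJ)/def2-TZVP by 0.3 kcal/mol: within the allowance.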